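Look at the drawings first. The diene `[CH2:6]=[CH:3][C:9](=[CH2:4])Br` is the same in both reactions, with bromine on C9 and two methylene ends, C4 and C6. The partner is an aldehyde: `[O:1]=[CH:2]C1CC1` in the cyclopropyl member and `[O:1]=[CH:2]C(F)(F)F` in the trifluoromethyl member. The only thing that differs is the group on C2, the carbonyl carbon. That group sits right on a reacting atom, the carbon that ends up bonded to C4. The new bonds are C4-C2 and C6-O1, and the product is a ring holding O1, C2, C4, C9, C3 and C6.

The forecaster reasoned that a carbonyl partner would react well with a diene only if its carbon were strongly electrophilic. It reasoned that the trifluoromethyl group would pull electron density out of the carbonyl and make C2 far more electrophilic. It reasoned that the cyclopropyl group would donate density into the carbonyl and make C2 less electrophilic. The forecaster expected the trifluoromethyl member to have the lower barrier, and it guessed a figure for the gap between the two.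

Unless something else is named, an energy here is an electronic energy at ωB97M-V/def2-TZVP on geometries from B3LYP-D3(BJ)/def2-SVP in the gas phase, and a barrier is counted from the separated molecules. The blind forecast that the trifluoromethyl member would have the lower barrier holds: the barrier in electronic energy above the separated molecules at ωB97M-V/def2-TZVP//B3LYP-D3(BJ)/def2-SVP in the gas phase for the cyclopropyl member, 27.2 kcal/mol, is higher than that for the trifluoromethyl member, 17.3 kcal/mol. On the size of the difference, the blind forecast of 6.0 kcal/mol for the gap by which the trifluoromethyl member would lie below the other, both barriers taken in electronic energy above the separated molecules at ωB97M-V/def2-TZVP//B3LYP-D3(BJ)/def2-SVP in the gas phase, came out 3.9 kcal/mol too small. Straight from the calculation, the barrier in electronic energy above the separated molecules at ωB97M-V/def2-TZVP//B3LYP-D3(BJ)/def2-SVP in the gas phase of the trifluoromethyl member lies 9.9 kcal/mol below that of the cyclopropyl member.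

Now to each transition state, where the reacting atoms form a ring of six atoms, endo in both members. Charges are IAO charges and bond orders are Wiberg bond orders in the IAO basis, at B3LYP-D3(BJ)/def2-SVP. The bond to ask about next is C4-C2, which ends on the carbon that carries the changed group. In the optimised structures, C4-C2 at the transition state of the cyclopropyl member, 2.05 Å, is longer than that bond at the transition state of the trifluoromethyl member, 2.01 Å. The other new bond runs from C6 to O1, and O1 sits one atom along from the changed group. Here the calculation finds that C6-O1 at the transition state of the trifluoromethyl member, 2.17 Å, is longer than that bond at the transition state of the cyclopropyl member, 2.00 Å. Within the trifluoromethyl member, at the transition state of the trifluoromethyl member, C4-C2 is further along than C6-O1. Along the reaction path, the transition state of the cyclopropyl member is central, and the transition state of the trifluoromethyl member is early.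

The carbon that carries the group has its own charge to look at: the charge on C2 at the transition state of the trifluoromethyl member, 0.12 e, is more negative than that at the transition state of the cyclopropyl member, 0.18 e. Around the rest of the reacting atoms, the two members are about the same in the charge on C4, the charge on C6 and the charge on O1, all at the transition state. At the product end of the step, the reaction energy in electronic energy between the separate, relaxed molecules of the two sides at ωB97M-V/def2-TZVP//B3LYP-D3(BJ)/def2-SVP in the gas phase for the cyclopropyl member, -25.8 kcal/mol, is higher than that for the trifluoromethyl member, -36.6 kcal/mol.

How does the barrier go with the C6-O1 distance at the transition state?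

In this pair the lower barrier in electronic energy above the separated molecules at ωB97M-V/def2-TZVP//B3LYP-D3(BJ)/def2-SVP in the gas phase goes with the longer C6-O1 distance at the transition state.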